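Bonds to make and break, read off the labels: `COC[C:4]([C-:5](C#N)[N+:9](C)=[CH2:6])=[O:2]>>COC[C:4]1=[C:5](C#N)[N:9](C)[CH2:6][O:2]1`.

As drawn, from left to right, this step is a ring closure of an acyl azomethine ylide to a 4-oxazoline.

C6-O2 is the one bond to make, and as drawn none breaks outright. The reactant has no ring. C5 carries the formal negative charge and bears the cyano group; it is joined to C4 and to N9. N9 carries the formal positive charge and a methyl group, and it is double-bonded to C6, a methylene end with two hydrogens. C4 is the carbonyl carbon, double-bonded to O2, and it bears the methoxymethyl group. The new bond joins O2 to C6, and a five-membered ring closes, made up of O2, C4, C5, N9 and C6. C4-O2 drops to a single bond, N9-C6 drops to a single bond, and C5-C4 rises to a double bond. Both formal charges are gone in the neutral product, and C6 is now a ring methylene bonded to N9 and O2.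

Counted from the reactant at its lowest located minimum: electronic energies, gas phase, geometries from B3LYP-D3(BJ)/def2-SVP throughout. -0.1 kcal/mol: by so much this step's barrier moves from B3LYP-D3(BJ)/def2-SVP, 9.4 kcal/mol, to B3LYP-D3(BJ)/def2-TZVP, 9.3 kcal/mol. In its class 55 steps are computed alike, median move -0.4 kcal/mol; between -1.2 kcal/mol and +0.2 kcal/mol fall eight of ten moves: this step lies inside that span. In the median the class hardly moves, by -0.4 kcal/mol: what matters is the allowance; the class's median added to the barrier at B3LYP-D3(BJ)/def2-SVP estimates the barrier at B3LYP-D3(BJ)/def2-TZVP for a next step computed alike, 0.8 kcal/mol being the allowance: of the steps counted, eight of ten or more bear that out. With no median added, this step's two barriers, 9.4 kcal/mol and 9.3 kcal/mol, are 0.1 kcal/mol apart; the sum with the median, 9.0 kcal/mol, is 0.3 kcal/mol off, within the allowance; on this step the median added makes the miss larger, not smaller. This step belongs to the 55 steps counted.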